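What did the forecaster have? It could see the structures, the bonds that change, the level and the medium. It could see no number of the calculation. I start from the same place. The step as drawn is `COc1ccccc1[C:3]#[C:6][CH2:7][O:2][C:8](OC)=[CH2:1]>>COc1ccccc1[C:3]([CH2:1][C:8](OC)=[O:2])=[C:6]=[CH2:7]`. As drawn, from left to right, this step is a propargyl Claisen-type [3,3]-sigmatropic rearrangement to an allene.

I read the atoms one by one. C1 is the methylene end of a double bond to C8. C8 carries a methoxy group and O2. O2 is tied to C7, a methylene carbon. C7 is tied to C6, and C6 is joined by a triple bond to C3. C3 bears the aryl ring with its ortho methoxy group. On the right of the arrow, C1 is bonded to C3, the chain C3, C6, C7 is the allene, and C8 is the carbon of an ester group. So C1-C3 forms and O2-C7 breaks. C8-O2 rises to a double bond, C7-C6 rises to a double bond, C6-C3 drops to a double bond, and C1-C8 drops to a single bond. At the transition state the reacting atoms form a ring of six atoms: C1, C8, O2, C7, C6 and C3.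

Now the forecast. The forecaster reasoned that the second alkoxy group on C8 should make C1 nucleophilic. It argued that the same group would ease the loosening of the carbon-oxygen bond. The new carbonyl bond should lower the barrier too, the forecaster thought. It expected attack on an alkyne to be geometrically more demanding than attack on an alkene. The forecaster weighed these against each other, and it guessed one figure for the barrier. The forecaster concluded that a strongly exergonic step with that donor on C8 should pass through an early transition state. It pictured the breaking bond stretched and the forming bond still long. It guessed one length for each.

How high is the climb? Unless something else is named, barriers are counted from the minimum at the reactant end of the path and given in free energy (harmonic, 1 atm), in the gas phase, at ωB97M-V/def2-TZVP//B3LYP-D3(BJ)/def2-SVP. With the saddle point and the minima on both sides kept as optimised at B3LYP-D3(BJ)/def2-SVP, the barrier in free energy (harmonic, 1 atm) above the minimum at the reactant end of the path in the gas phase comes to 18.3 kcal/mol at B3LYP-D3(BJ)/def2-SVP, 19.4 kcal/mol at B3LYP/6-31G(d), 25.1 kcal/mol at M06-2X/def2-TZVP, 22.6 kcal/mol at ωB97X-D/6-311+G(d,p) and 23.3 kcal/mol at ωB97M-V/def2-TZVP. The blind forecast of 27.0 kcal/mol for the barrier in free energy (harmonic, 1 atm) above the minimum at the reactant end of the path at ωB97M-V/def2-TZVP//B3LYP-D3(BJ)/def2-SVP in the gas phase came out 3.7 kcal/mol too high. For the step as a whole I note a reaction energy that comes to -38.6 kcal/mol between the minima at the two ends of the path, in free energy (harmonic, 1 atm) at ωB97M-V/def2-TZVP//B3LYP-D3(BJ)/def2-SVP in the gas phase.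

I leave the energy there and turn to the saddle point itself. The structure has a single imaginary frequency of 480i cm-1. The path has a single stage.

I take the breaking bond now. The calculation starts it with O2-C7 at 1.43 Å at the reactant end of the path. Then comes O2-C7 at 1.83 Å at the transition state. The forecast of 1.95 Å for O2-C7 came out 0.12 Å too long, which counts as a hit.

Over to the forming bond. Here I find C1-C3 at 2.40 Å. The forecast of 2.25 Å for C1-C3 came out 0.15 Å too short, which counts as a hit. Next comes C1-C3 at 1.53 Å at the product end of the path.

Lengths alone give me no measure of progress, so I go to the bond orders. Charges are IAO charges and bond orders are Wiberg bond orders in the IAO basis, at B3LYP-D3(BJ)/def2-SVP. The two bonds that form and break show a C1-C3 bond order of 0.24 at the transition state and an O2-C7 bond order of 0.49. Going round the ring, I find a C8-O2 bond order of 1.31, a C1-C8 bond order of 1.48 and a C7-C6 bond order of 1.36. Between the two alkyne carbons stands a C6-C3 bond order of 2.39.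

What do the atoms of the breaking bond carry? O2 has a charge of -0.37 e on O2 at the reactant end of the path, then a charge of -0.43 e on O2 at the transition state. C7 has a charge of -0.05 e on C7 at the reactant end of the path, then a charge of -0.12 e on C7 at the transition state.

How far have the two bonds come? C1-C3 stands at 24% of its change in bond order. O2-C7 stands at 46% of its change in bond order. O2-C7 is further along than C1-C3 at the transition state. Along the path O2-C7 changes before C1-C3. O2-C7 makes up 66% of the stretching of the two forming and breaking bonds in the imaginary mode. On average the two forming and breaking bonds stand at 35% of their change in bond order at the transition state. On the position of the saddle point along the path, the blind forecast that the transition state would be early holds: the saddle point is early.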